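Start with what sits on the reacting atoms, and for that you need the drawing: `C[C@@H]1[C@@H]([N+](=O)[O-])[C@:1]2(C)[N:9]=[CH:2][C@H:3]1[N:6]=[N:4]2>>C[C@@H]1[C@@H]([N+](=O)[O-])[C:1](C)=[N:9][CH:2]=[CH:3]1.[N:6]#[N:4]`. As drawn, from left to right, this step is a retro-Diels-Alder loss of dinitrogen from the bicyclic adduct of an azine and an alkene. What do you find on C1? A methyl group, and beside C1 in the ring a carbon bearing the nitro group. On C3 you find a hydrogen, and its ring neighbour is the carbon bearing the other methyl group. C2 carries a hydrogen as well. What is the molecule on the left? It is one bicycle with C1 and C3 as bridgeheads, joined by three bridges of two atoms each: N4 and N6 with a double bond between them, N9 and C2 with a double bond between them, and the two carbons bearing the nitro and methyl groups. And on the right? Two molecules stand there. One is dinitrogen, made of N4 and N6. The other is a six-membered ring of five carbons and one nitrogen, N9. Which bonds are gone? C1-N4 breaks and N6-C3 breaks, and no new pair of atoms is joined. C1-N9 rises to a double bond, C2-N9 drops to a single bond, C3-C2 rises to a double bond, and N4-N6 rises to a triple bond.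

Each reaction energy is taken between the separate, relaxed molecules of the two sides; one set of geometries, optimised at B3LYP-D3(BJ)/def2-SVP, serves both levels; the comparison is of electronic energies in the gas phase. This step's reaction energy is -33.6 kcal/mol at B3LYP-D3(BJ)/def2-SVP and -39.6 kcal/mol at B3LYP-D3(BJ)/def2-TZVP; that is a shift of -6.0 kcal/mol. In this class, with 538 steps counted, the same change of level shifts the reaction energy by -5.9 kcal/mol in the median, by -6.4 kcal/mol to -5.3 kcal/mol in eight of ten; this step, one of those counted, lies inside that span. Given a further step of the class, the estimate of the reaction energy at B3LYP-D3(BJ)/def2-TZVP is the value at B3LYP-D3(BJ)/def2-SVP less 5.9 kcal/mol, usually to within 0.6 kcal/mol, that span's farthest reach from its median; the margin tells how well the one level can stand in for the other in this class, not how accurate either is. For this step the rule yields -33.6 kcal/mol less 5.9 kcal/mol, that is -39.5 kcal/mol; at B3LYP-D3(BJ)/def2-TZVP the calculation gives -39.6 kcal/mol; the two values lie 0.1 kcal/mol apart, inside the margin.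

How often such an estimate holds was counted on some computed cases of the class; for further cases it may hold less often.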